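Notes to self on one radical step: `C=CS(=O)(=O)NC1CCN(C(=O)CNc2cc(Cl)c(Cl)[c:5]c2OC[CH:4]=[CH2:7])CC1>>C=CS(=O)(=O)NC1CCN(C(=O)CNc2cc(Cl)c(Cl)[c:5]3c2OC[C@H:4]3[CH2:7])CC1`.

C5 is the open carbon of the aryl radical. One ring neighbour of C5 carries a chlorine, and the other carries the oxygen of the allyl ether. That oxygen is joined through a methylene group to C4, the inner alkene carbon, and C7 is the terminal alkene methylene. The ring carbon on the other side of the oxygen-bearing carbon holds the nitrogen side chain with its amide. The molecule has a second carbon-carbon double bond, in the vinyl sulfonyl group of that side chain, and the drawn step leaves it untouched.

Now the bond changes. C4-C5 forms, and the new ring runs through C5, the oxygen-bearing ring carbon, the oxygen, the methylene and C4. C7 stays outside that ring. C7-C4 becomes single, and the drawn product carries its unpaired electron on the C7 methylene.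

This is a five-membered ring closure by an aryl radical on an allyl group.

How far apart are C4 and C5 at the transition state, and how much has the alkene bond stretched there? The computation returns a C4-C5 length of 2.36 Å at the saddle and C7-C4 measuring 1.34 Å at the saddle point. For reference, the alkene bond starts with C7-C4 at 1.32 Å at the start of the path. Then come C4-C5 measuring 1.52 Å at the product end of the path and C7-C4 measuring 1.49 Å at the product end of the path.

How large is the barrier, and how far down does the step go? For these two numbers, gas-phase free energy (298 K, 1 atm, Grimme's treatment of low modes) is meant, measured from the path's first minimum. Behind both energies and geometries stands OrbMol v2, a neural network potential. The ring closure has a barrier that comes to 3.3 kcal/mol. Its overall balance is a reaction energy of -35.4 kcal/mol from start to end of the path. The path started from a single initial conformer. The potential approximates ωB97M-V with def2-TZVPD.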